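`O=[S:5]1(=O)[CH2:2][CH:3]=[CH:4][CH2:6]1>>O=[S:5]=O.[CH2:2]=[CH:3][CH:4]=[CH2:6]`

`COc1ccc([C:4]2=[CH:3][CH2:2][S:5](=O)(=O)[CH2:6]2)cc1>>COc1ccc([C:4]([CH:3]=[CH2:2])=[CH2:6])cc1.O=[S:5]=O`

One class holds both reactions shown: taken from left to right as drawn, either one is a cheletropic loss of sulfur dioxide from a 3-sulfolene to a diene.

Same in both members: one ring molecule on the left-hand side, two separate molecules on the right-hand side, and the same five labelled atoms, S5, C2, C3, C4 and C6, carrying the bond changes. On the left stands a five-membered ring of four carbons and one sulfur, and the sulfur bears two oxygens. Going round it: S5, C2, C3, C4, C6, then back to S5, with the ring double bond between C3 and C4. On the right stand sulfur dioxide, which is S5 with its two oxygens, and an open chain running C2, C3, C4, C6.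

Gone on the right: C2-S5 and C6-S5 break, and the ring is open. C3-C4 drops to a single bond. New on the right: C2-C3 rises to a double bond, and C4-C6 rises to a double bond.

The one change between the members is the group on C4. The hydrogen member has a hydrogen there on each side. The 4-methoxyphenyl member has a 4-methoxyphenyl group there on each side, joined through a ring carbon. So the group sits directly on an atom whose bonds change: on the left C4 is a carbon of the ring double bond, two bonds from S5, and on the right it is an inner carbon of the diene, bonded to C3 and C6. The methoxy group is further off, on the phenyl carbon opposite the one bonded to C4.

Neither the level nor the medium changes: each number is a reaction energy at B3LYP-D3(BJ)/def2-SVP in the gas phase; for both members the reaction energy is taken between the separate, relaxed molecules of the two sides, right-hand side less left-hand side; the same structures, optimised at B3LYP-D3(BJ)/def2-SVP, are used for both kinds of energy, and the harmonic frequencies come from that level; two reaction energies within 1.0 kcal/mol of each other are too close to call; otherwise the more negative one is named as the lower; in the free energies the temperature is 298.15 K and each molecule is an ideal gas at 1 atm; where one molecule becomes two, vibration is traded for the free motion of a further molecule, and the entropy so gained puts the reaction energy in free energy below the electronic one.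

The hydrogen member's reaction energy in electronic energy amounts to 6.0 kcal/mol, the 4-methoxyphenyl member's to 10.3 kcal/mol; the difference comes to 4.3 kcal/mol, and the lower value belongs to the hydrogen member.

For the reaction energy in free energy the calculation returns -9.8 kcal/mol for the hydrogen member and -5.8 kcal/mol for the 4-methoxyphenyl member; the hydrogen member's reaction energy is the lower of the two, by 4.0 kcal/mol.

Run the 4-methoxyphenyl member's reaction forwards and the hydrogen member's backwards, on paper: the energy of that exchange is the 4-methoxyphenyl member's reaction energy less the hydrogen member's.

The hydrogen member's reaction energy shifts by -15.8 kcal/mol between electronic energy and free energy; the 4-methoxyphenyl member's shifts by -16.1 kcal/mol; with its sign, the difference is +4.3 kcal/mol before and +4.0 kcal/mol after the change, 0.3 kcal/mol apart.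

For this class the count runs over 365 pairs, which draw on 285 reactions: signs aside, the median is 16.4 kcal/mol for a reaction energy's shift and 0.4 kcal/mol for a difference's change, and 0.8 kcal/mol bounds the change in eight pairs out of ten; 269 pairs can be ranked in electronic energy, and in free energy the ranking is unchanged in 248, reversed in none and lost, as too close, in 21; that count includes this pair.

Looking ahead to the next pair of this class, take the difference in free energy to be its value in electronic energy: within 0.8 kcal/mol of that value eight times out of ten; the lower member stays the lower in 248 of 269 pairs that can be ranked; single reaction energies are shifted at least twice as much, 16.4 kcal/mol against 0.4 kcal/mol in the median; the 0.8 kcal/mol reflects how the differences scatter, not how accurate the harmonic treatment is.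

This pair: a change of 0.3 kcal/mol in the difference, within the 0.8 kcal/mol that covers eight pairs in ten; the ranking is the same both times: the hydrogen member lies lower in electronic energy and in free energy.

How often such an estimate holds was counted on some computed cases of the class; for further cases it may hold less often.

With the geometries unchanged, a better level, ωB97M-V/def2-TZVP, gives electronic reaction energies of +16.6 kcal/mol for the hydrogen member and +19.2 kcal/mol for the 4-methoxyphenyl member. In free energy that makes +3.1 kcal/mol for the 4-methoxyphenyl member, which is uphill, not downhill.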